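Start with what the structures themselves allow one to say. The molecule `CC[C:7]#[N+:6][N-:3]C` carries an ethyl group on C7 and a methyl group on N3, with N6 between them in a three-atom chain. The alkyne `CC[C:1]#[CH:9]` carries an ethyl group on C1 and a hydrogen on C9. Each end of the chain must find one of the two alkyne carbons, and that can happen in exactly two ways.

One way is drawn as `CC[C:7]#[N+:6][N-:3]C.CC[C:1]#[CH:9]>>CC[c:7]1[n:6][n:3](C)[c:1](CC)[cH:9]1`: C7-C9 forms, N3-C1 forms, and the ethyl-bearing alkyne carbon ends up bonded to nitrogen. This is the substituted carbon at nitrogen path, and its product is `CCc1cc(CC)n(C)n1`. The other way is `CC[C:7]#[N+:6][N-:3]C.CC[C:1]#[CH:9]>>CC[c:7]1[n:6][n:3](C)[cH:9][c:1]1CC`: C7-C1 forms, N3-C9 forms, and the ethyl-bearing alkyne carbon ends up bonded to C7. This is the substituted carbon at carbon path, and its product is `CC[c:1]1[cH:9][n:3](C)[n:6][c:7]1CC`. Each product holds a ring of five atoms. In the product of the substituted carbon at nitrogen path, the ethyl group on C1 stands next to the methyl group on N3. In the product of the substituted carbon at carbon path, it stands next to the ethyl group on C7.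

What can be said of the two barriers while no energy is known? The forecaster reasoned that the occupied orbital of the chain would pair mainly with the empty orbital of the alkyne. It reasoned that the occupied orbital would be concentrated on C7. It reasoned that the empty orbital would have its larger lobe on C9. The forecaster thought that matching these large lobes would bond C7 to C9 and N3 to C1. The forecaster argued that the ethyl group on C7 would make that end prefer the bare C9 over C1. The forecaster expected that the substituted carbon at nitrogen path would have the lower barrier.

Energies come next: unless something else is named, an energy here is an electronic energy at ωB97M-V/def2-TZVP on geometries from B3LYP-D3(BJ)/def2-SVP in the gas phase and a barrier is counted from the separated molecules. The blind forecast that the substituted carbon at nitrogen path would have the lower barrier does not hold: the barrier in electronic energy above the separated molecules at ωB97M-V/def2-TZVP//B3LYP-D3(BJ)/def2-SVP in the gas phase on the substituted carbon at carbon path, 8.6 kcal/mol, and that on the substituted carbon at nitrogen path, 7.7 kcal/mol, are about the same.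

Next come the saddle points themselves. How far apart do the reacting atoms remain there? The optimised saddle point of one path has C7-C9 at 2.33 Å and N3-C1 at 2.50 Å at the transition state of the substituted carbon at nitrogen path, and the reacting atoms there form a ring of five atoms. The saddle point of its rival shows C7-C1 at 2.36 Å and N3-C9 at 2.41 Å at the transition state of the substituted carbon at carbon path.

Is the gap between the two barriers wide enough to carry a verdict? The barrier in electronic energy above the separated molecules at ωB97M-V/def2-TZVP//B3LYP-D3(BJ)/def2-SVP in the gas phase of the substituted carbon at nitrogen path and that of the substituted carbon at carbon path lie 0.9 kcal/mol apart, which counts as about the same. The substituted carbon at nitrogen path and the substituted carbon at carbon path lie too close to name a winner.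

A sceptic then turns from heights back to the saddle points. Lengths alone leave one question open: how far have the forming bonds travelled? Bond orders answer it, and the bond orders are of Wiberg's kind, in the IAO basis, at B3LYP-D3(BJ)/def2-SVP. The mean share of their change in bond order that the two forming bonds have made at the transition state of the substituted carbon at carbon path, 15%, and that at the transition state of the substituted carbon at nitrogen path, 15%, are about the same. Where does that place the saddle points along the way from reactants to product? The transition state is early in both paths.

Do the two forming bonds of a path move evenly, or does one run ahead of the other? A single measure speaks to this for both paths: the synchronicity at the transition state of the substituted carbon at carbon path, 0.95, is larger than that at the transition state of the substituted carbon at nitrogen path, 0.88. A direct statement is available for one of them: at the transition state of the substituted carbon at carbon path, C7-C1 and N3-C9 are about equally far along.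

What of the two products, seen from the same starting molecules? The reaction energy in electronic energy between the separate, relaxed molecules of the two sides at ωB97M-V/def2-TZVP//B3LYP-D3(BJ)/def2-SVP in the gas phase on the substituted carbon at nitrogen path, -112.7 kcal/mol, is lower than that on the substituted carbon at carbon path, -110.9 kcal/mol.

One further check on the barriers remains: the barrier in electronic energy above the separated molecules at B3LYP-D3(BJ)/def2-SVP in the gas phase on the substituted carbon at carbon path, 5.4 kcal/mol, and that on the substituted carbon at nitrogen path, 4.4 kcal/mol, are about the same.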